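What has to change, bond by bond, in `FC(F)(F)O/[CH:9]=[CH:7]/[CH2:5][N:3]=[N+:8]=[N-:2]>>FC(F)(F)O[C@@H:9]([N:2]=[N+:8]=[N-:3])[CH:7]=[CH2:5]`?

N2-C9 has to form and N3-C5 has to break. The step drawn here, read from left to right, is a [3,3]-sigmatropic shift of an allylic azide (Winstein rearrangement).

The reactant is an open chain of three carbons with an azide at one end and a trifluoromethoxy group at the other. C5 is a methylene carbon and carries the azide through N3. N8 is the central nitrogen of the azide and bears the formal positive charge, and N2 is its terminal nitrogen and bears the formal negative charge. C5 is singly bonded to C7, and C7 is doubly bonded to C9, with the double bond drawn trans. C9 bears one hydrogen and the oxygen of the trifluoromethoxy group. In the step, C7-C9 drops to a single bond and C5-C7 rises to a double bond. In the product, the new bond N2-C9 ties the azide to C9, now a stereocentre bearing hydrogen, oxygen, azide and a vinyl group, while C5 is a terminal methylene carbon and N3 is the terminal nitrogen with the formal negative charge.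

The two barriers told here count from the reactant at its lowest located minimum; in this class one molecule passes through the saddle point; all at B3LYP-D3(BJ)/def2-SVP in the gas phase, the geometries and harmonic frequencies too. To the electronic barrier is added the change in zero-point energy, the energy that a molecule's vibrations keep even at absolute zero. This step's barrier goes from 25.5 kcal/mol in electronic energy to 24.3 kcal/mol with zero-point energy: by -1.2 kcal/mol. Four in five of 71 counted steps of the class show a correction from -1.6 kcal/mol to -1.1 kcal/mol, median -1.4 kcal/mol; this step's correction lies inside that range. With 1.4 kcal/mol taken off, the electronic barrier met the barrier with zero-point energy within 0.3 kcal/mol in at least four of five counted steps; the same serves for a further step of the class. What the median correction gives here, 24.1 kcal/mol, misses the computed 24.3 kcal/mol by 0.2 kcal/mol: inside the margin.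

How often such an estimate holds was counted on some computed cases of the class; for further cases it may hold less often.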